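How far, and which way, does the barrier of `C[C:7](=O)[N:2](C)[CH:1]=O>>C[N:2]=[C:1]=O.C[CH:7]=O` move between two kinds of calculation, and what do I allow for on a next step of its kind?

C7-H1 has to form, and C1-H1 and N2-C7 have to break: start from those three bonds. Its class: steps of two public data sets, computed anew, in which bonds between the same elements form, break and change their order in the same pattern. Now take the reactant atom by atom. The reactant `C[C:7](=O)[N:2](C)[CH:1]=O` is an open chain, with no ring as drawn and no formal charge. Its centre is N2, which carries three groups: a methyl group, the formyl carbon C1 and the acetyl carbon C7. C1 bears a doubly bonded oxygen and the hydrogen H1. C7 bears a doubly bonded oxygen and a methyl group. N2 has no hydrogen of its own. H1 starts on C1, and its new partner is C7; C7 is bonded to N2 and N2 to C1, so C1 and C7 stand two bonds apart as drawn. In this one step H1 passes from C1 to C7, and N2 parts from C7. At the saddle point the reacting atoms C1, N2, C7 and H1 form a ring of four atoms. The carbon-oxygen double bonds at C1 and C7 stay as drawn, and so do the methyl groups on N2 and C7. N2-C1 rises to a double bond. The reactant splits into two molecules, methyl isocyanate `C[N:2]=[C:1]=O` and acetaldehyde `C[CH:7]=O`: C1 now bears N2 and its oxygen and no hydrogen, and C7 bears the former H1 in the place of N2.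

The geometries come from B3LYP-D3(BJ)/def2-SVP; the barriers, electronic energies in the gas phase, count from the minimum at the reactant end of the path. 70.1 kcal/mol at B3LYP/def2-SVP, 70.8 kcal/mol at B3LYP-D3(BJ)/def2-SVP: this step's barrier moves by +0.7 kcal/mol between the two. For that change the class's median is -0.3 kcal/mol over 86 steps computed alike; eight of ten lie between -0.7 kcal/mol and +0.2 kcal/mol; this step lies over the upper end of that span. The class's median move, -0.3 kcal/mol, is small: what counts on a next step of this class computed alike is the allowance: the barrier at B3LYP/def2-SVP with the median added came within 0.5 kcal/mol of the barrier at B3LYP-D3(BJ)/def2-SVP in eight of ten or more of these steps. This step's own sum, 69.8 kcal/mol, misses its barrier at B3LYP-D3(BJ)/def2-SVP by 1.0 kcal/mol: more than the allowance; taken as it is, the barrier at B3LYP/def2-SVP misses that at B3LYP-D3(BJ)/def2-SVP by 0.7 kcal/mol; this step is itself among the 86 steps counted.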